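Step to keep in mind, reacting atoms labelled: `C[C:8]#[N+:9][S-:2].C[C:3](C)=[CH:6]c1ncco1>>C[C:8]1=[N:9][S:2][C@H:6](c2ncco2)[C:3]1(C)C`. As drawn, from left to right, this step is a 1,3-dipolar cycloaddition of a nitrile sulfide to an alkene.

Groups at the reacting atoms, then. The nitrile sulfide is a three-atom chain: C8 carries a methyl group and is triply bonded to N9, which has the formal plus charge, and N9 is bonded to S2, which has the formal minus charge. In the alkene, C3 carries two methyl groups, and C6 carries one hydrogen and an oxazole ring, joined through the ring carbon that lies between the ring nitrogen and the ring oxygen. Two bonds form: C8-C3 and S2-C6. C3-C6 drops to a single bond. C8-N9 is a double bond in the product, and the drawing of the product has no formal charges. The new ring is five-membered, made of C8, N9, S2, C6 and C3. C6 is drawn there as a stereocentre.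

The zero of every barrier is the separated molecules; every barrier here is an electronic energy at B3LYP-D3(BJ)/def2-SVP; every structure stays as optimised in the gas phase; a solvent model changes the energy alone. In the gas phase this step's barrier is 7.8 kcal/mol; in a conductor-like polarizable continuum model of acetonitrile it is 11.6 kcal/mol: a change of +3.8 kcal/mol. With 570 steps of this class counted, the shifts centre on a median of +2.6 kcal/mol, with eight of ten inside +1.7 kcal/mol to +4.4 kcal/mol; this step is one of the counted; it lies within that span. Should a further step of the class come up, the barrier in the conductor-like model of acetonitrile is estimated as the one in the gas phase plus 2.6 kcal/mol, plus or minus 1.8 kcal/mol, the span's greatest distance from the median; the margin speaks of the shift alone and leaves open whether the continuum model is right; with 1.8 kcal/mol of margin on 2.6 kcal/mol, eight cases of ten share the sign of the shift, while its size runs from +1.7 kcal/mol to +4.4 kcal/mol. Taking this step as the case, 7.8 kcal/mol plus 2.6 kcal/mol is 10.4 kcal/mol; the barrier computed in the conductor-like model of acetonitrile is 11.6 kcal/mol; the gap, 1.2 kcal/mol, lies inside the margin; with nothing added the gap would be 3.8 kcal/mol.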